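Problem. Take the reaction `O=[CH:2][CH:3](O)[CH:9]=O>>O=[C:2]=[CH:3]O.O=[CH2:9]`. How high is the barrier above the reactant, and which of C3-C9 and C9-H2 is further along at the transition state? Give the answer in the following convention. The saddle point and the energies are the RGD1 data set's: electronic energies at B3LYP-D3/TZVP in the gas phase, each side as the set optimised it, each molecule on its own. The set assigned the saddle point to this reaction with a trained classifier and reports no path followed from it at a DFT level. Bond orders (Wiberg, IAO basis) and IAO charges are ours, at B3LYP-D3(BJ)/def2-SVP on the set's geometries.

Solution. What do the drawn structures say? In the reactant, C3 carries a hydroxyl group and two aldehyde groups, one at C2 and one at C9. H2 is the aldehyde hydrogen on C2. In the products, C9 holds the former H2 in a molecule of its own, and C2 and C3 share a double bond. Thus C3-C9 breaks, C2-H2 breaks and C9-H2 forms, while C3-C2 rises to a double bond. The reacting atoms C2, C3, C9 and H2 form a ring of four atoms at the transition state.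

What has to be known next is where H2 stands between its two carbons, and how wide the carbon-carbon gap is. The optimised saddle point shows C9-H2 at 1.39 Å and C2-H2 at 1.29 Å and C3-C9 at 2.53 Å at the transition state.

A length alone says nothing about how much bonding remains, so what are the bond orders? In the calculation, the bond order of C3-C9 at the transition state, 0.16, is smaller than that of C2-H2, 0.46, and the new bond shows a C9-H2 bond order of 0.39 at the transition state.

How far has each bond come as a share of its own change? For the carbon-carbon bond, C3-C9 has made 82% of its change in bond order. For the new bond to hydrogen, C9-H2 has made 43% of its change in bond order. The comparison that the problem asks for is then this: C3-C9 is further along than C9-H2 at the transition state.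

How high is the saddle point? The computed energies give a barrier of 63.1 kcal/mol above the reactant.

Where do the two products stand? The step comes with a 40.6 kcal/mol reaction energy.

What does the way back cost? The back reaction meets a reverse barrier above the separate products that comes to 22.6 kcal/mol.

In short: a barrier of 63.1 kcal/mol above the reactant at B3LYP-D3/TZVP; C3-C9 further along than C9-H2 at the transition state.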